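In `Cc1c[n:9]([CH3:3])[n:8][n:1]1` the ring nitrogen N9 carries a methyl group, whose carbon is C3 and one of whose hydrogens is H3. N9 is bonded inside the five-membered ring to N8, a nitrogen that bears no hydrogen, and N8 in turn is bonded to N1. A second methyl group sits on a ring carbon, away from the reacting atoms. The product `[CH2-:3][n+:9]1cc(C)[n:1][nH:8]1` has the former H3 on N8, a formal negative charge on C3 and a formal positive charge on N9. The step, written with labels as `Cc1c[n:9]([CH3:3])[n:8][n:1]1>>Cc1c[n+:9]([CH2-:3])[nH:8][n:1]1`, is thus a shift of one hydrogen between two atoms that are both attached to N9: C3-H3 breaks and N8-H3 forms. At the saddle point the reacting atoms C3, N9, N8 and H3 form a ring of four atoms. The saddle point and the minima on both sides of it were optimised at B3LYP-D3(BJ)/def2-SVP in the gas phase; every other level named below is a single point on those geometries.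

How high is the barrier of this hydrogen shift, and by how much does the number move when the level is changed? What does the charge-separated product cost? For the convention, unless something else is named, an energy here is an electronic energy at B3LYP-D3(BJ)/def2-SVP in the gas phase, and a barrier is counted from the minimum at the reactant end of the path. For the climb to the saddle point, on the geometries optimised at B3LYP-D3(BJ)/def2-SVP, the saddle point's and those of the minima on both sides, the barrier in electronic energy above the minimum at the reactant end of the path in the gas phase comes to 70.1 kcal/mol at B3LYP-D3(BJ)/def2-SVP, 70.3 kcal/mol at B3LYP/def2-SVP and 72.8 kcal/mol at M06-2X/def2-TZVP.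

The reaction energies are taken in the same order of levels. The calculation gives a reaction energy in electronic energy between the minima at the two ends of the path at B3LYP-D3(BJ)/def2-SVP in the gas phase that comes to 45.5 kcal/mol. Next comes a reaction energy in electronic energy between the minima at the two ends of the path at B3LYP/def2-SVP//B3LYP-D3(BJ)/def2-SVP in the gas phase that comes to 45.8 kcal/mol. The third value is a reaction energy in electronic energy between the minima at the two ends of the path at M06-2X/def2-TZVP//B3LYP-D3(BJ)/def2-SVP in the gas phase that comes to 50.0 kcal/mol.

There remain the shifts of the barrier against the level of the geometries. Set against B3LYP-D3(BJ)/def2-SVP, B3LYP/def2-SVP//B3LYP-D3(BJ)/def2-SVP moves the barrier, counted from the minimum at the reactant end of the path, by 0.2 kcal/mol, which counts as about the same, both in electronic energy in the gas phase. Set against B3LYP-D3(BJ)/def2-SVP, M06-2X/def2-TZVP//B3LYP-D3(BJ)/def2-SVP raises the barrier, counted from the minimum at the reactant end of the path, by 2.6 kcal/mol, both in electronic energy in the gas phase.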